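For `[C@@H]1(CC(c2ccco2)=NN1C(NC[CH:5]=[CH2:6])=S)c1ccccc1.c1cc(ccc1[C:8]#[N+:9][O-:1])F>>N1=C(c2occc2)C[C@@H](N1C(=S)NC[C@@H:5]1[CH2:6][C:8](c2ccc(F)cc2)=[N:9][O:1]1)c1ccccc1`, the forecaster thought of a single step that would form both new bonds with no intermediate. The forecaster was given the drawings, the changing bonds, the method and the questions, and no number. The reaction is a cycloaddition of a nitrile oxide to a terminal alkene.

The forecaster reasoned that the linear carbon-nitrogen-oxygen unit of the nitrile oxide would only need to bend, which should make it an unusually reactive partner. It reasoned that the large driving force would give an early transition state with long forming bonds. The alkene was thought to be unactivated, and the forecaster judged that its allylic methylene would have slight direct electronic effect. The para-fluorophenyl group should change the energetics only slightly.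

The carbon-carbon bond was expected to run ahead of the carbon-oxygen bond. The forecaster argued that C8 should have the larger orbital coefficient at the relevant frontier level. Carbon-carbon bonding should be favoured at this stage, and O1 should stay farther out, partly because of the substituent on C5. The forecaster concluded that C6-C8 and C5-O1 would both be long at the saddle point, with C5-O1 the longer of the pair.

For the barrier, the forecaster assumed that the thiourea hydrogen on nitrogen would reach toward the nitrile oxide oxygen before reaction, and that the two partners would hold together. It reasoned that part of this attraction would be lost at the saddle point. That loss should add somewhat to the barrier.

Both geometries and energies were produced by OrbMol v2, which is a neural network potential. The potential approximates ωB97M-V/def2-TZVPD. Geometries and energies both carry a correction from a small network taught on similar steps at the potential's target DFT level. Numbers mean gas-phase electronic energy, measured from the complex of both partners. The charges and the Wiberg bond orders were taken from GFN2-xTB.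

The energy balance of the step comes to a reaction energy of -42.6 kcal/mol between the path's two minima. For the height of the step, the computation gives a barrier of 22.4 kcal/mol. The blind forecast of 16.0 kcal/mol for the barrier lay 6.4 kcal/mol too low. A single arrangement and conformer of the partners was followed, and a lower one may exist.

The product has C6-C8 measuring 1.51 Å in the path's last minimum and a C5-O1 distance of 1.44 Å at the product end of the path. The saddle point carries a bond order of 0.26 for C6-C8 at the transition state and a bond order of 0.17 for C5-O1. Alongside these stand a bond order of 1.71 for C6-C5, a bond order of 2.06 for C8-N9 and a bond order of 1.39 for N9-O1. The substrate has given up electron density at the transition state, and the fluorophenyl nitrile oxide has taken up electron density at the saddle point.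

Across the forming carbon-carbon bond, the optimised structure shows C6-C8 measuring 2.19 Å at the saddle. The guess of 2.24 Å for C6-C8 ended up 0.05 Å too long. Across the forming carbon-oxygen bond, the same structure has C5-O1 at 2.29 Å at the saddle. The guess of 2.42 Å for C5-O1 came out 0.13 Å too long.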